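Which bonds have to be made and broken in `C[C:6]1=[C:11](C(F)F)[CH2:1][CH:5]=[CH:4][CH2:7]1>>C[c:6]1[c:11](C(F)F)[cH:1][cH:5][cH:4][cH:7]1.[H][H]`?

As drawn, from left to right, this step is a loss of dihydrogen from a cyclohexa-1,4-diene to an arene.

One bond forms and two break. H1-H7 is the new bond, and it joins two hydrogen atoms that start on separate ring carbons. H1-C1 breaks at one of those carbons and C7-H7 breaks at the other. No carbon-carbon bond forms or breaks anywhere in the step.

What is the starting molecule? It is the diene `C[C:6]1=[C:11](C(F)F)[CH2:1][CH:5]=[CH:4][CH2:7]1`, a ring of six carbons that runs C1, C11, C6, C7, C4, C5 and closes back on C1. C11-C6 and C4-C5 are drawn double. C1-C11, C1-C5, C6-C7 and C7-C4 are drawn single.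

Where do the two departing hydrogens sit? C1 and C7 are the ring methylene carbons, each carrying two hydrogens as drawn. H1 is one of the pair on C1, and H7 is one of the pair on C7. The other hydrogen on each of these carbons stays bound to it. Counting round the ring, two atoms lie between C1 and C7 on either path: C11 and C6 on one, C5 and C4 on the other.

What do the reacting atoms carry beyond hydrogen? C1 and C7 bear no substituent themselves. The groups stand on their neighbours. C11, next to C1, bears a difluoromethyl group, and C6, next to C7, bears a methyl group. These two substituted carbons are bonded to each other. The other neighbours, C5 next to C1 and C4 next to C7, each carry one hydrogen and no group.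

What becomes of the ring bonds? In the drawn product the ring is aromatic, and its bonds are no longer marked as single or double. C1-C11, C1-C5, C6-C7 and C7-C4 gain double-bond character. C11-C6 and C4-C5 lose double-bond character.

What is left at the end? Two molecules stand on the product side: the arene `C[c:6]1[cH:7][cH:4][cH:5][cH:1][c:11]1C(F)F` and dihydrogen `[H][H]`. The arene keeps all six ring carbons, with the methyl group on C6 and the difluoromethyl group on C11. C1, C5, C4 and C7 each carry one hydrogen there.

How far a bond has come means the share that it has made of its change in Wiberg bond order between the path's two ends; energies are electronic, at B3LYP-D3(BJ)/def2-SVP, in the gas phase, counted from the minimum at the reactant end of the path. The step has a barrier of 45.8 kcal/mol and a reaction energy of -4.0 kcal/mol. The saddle point in numbers: H1-H7 1.03 Å (bond order 0.43), H1-C1 1.50 Å (bond order 0.46) and C7-H7 1.50 Å (bond order 0.46). There the three forming and breaking bonds have come 48% of their way on the mean; in its class, 113 steps computed alike, the median is 48% and eight of ten lie between 46% and 48%: this step lies at the upper edge of that span, within a point of its end. Of these steps the half with a reaction energy of -2.4 kcal/mol or under has its saddle points at a median of 47%, the other half at 48%: within a point of each other: in this class the two halves do not part; this step is of the more downhill half. Three classes computed alike, in the order of their median reaction energies, each with that median and with the median of how far the bonds have come at its saddle points: 131 steps of the kind a 1,3-dipolar cycloaddition of an azomethine ylide to an alkyne: -67.7 kcal/mol, 20%; 72 steps of the kind a 1,3-dipolar cycloaddition of a nitrile oxide to a carbonyl group: -27.9 kcal/mol, 30%; this step's own class, 113 steps: -2.4 kcal/mol, 48%. On a next step of this step's class allow for 2 points to either side of the class's median: eight of ten or more of its steps lie within that.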